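What could the forecaster see, and what not? It saw the drawn structures and the bonds that change, and it saw none of the computed numbers. What it had in front of it is this reaction: `CO[c:3]1c([C@H]2NC(=O)NC2=O)cc(F)[cH:9][cH:8]1.F[C:6](F)F>>CO[C:3]1C([C@H]2NC(=O)NC2=O)=CC(F)=[CH:9][C@@H:8]1[C:6](F)(F)F`

The step is an addition of a small carbon radical to a ring carbon of a six-membered aromatic ring.

Which atoms are involved? On the left, a six-membered aromatic ring carries a methoxy group on C3. The ring carbon next to C3 on the other side bears a five-membered ring with two carbonyl groups, and the ring carbon bonded to C9 bears a fluorine. C8 sits between C3 and C9 and bears one hydrogen. One bond forms, C8-C6, and the drawing shows none breaking. In the product C8 bears hydrogen and the trifluoromethyl group, and C3 is drawn as the radical centre. As drawn, C3-C8 and C8-C9 drop to single bonds.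

How high should the barrier be? The forecaster reasoned that the methoxy group on C3 would raise the electron density at C8 and that C8 would be open to approach. The forecaster reasoned that polar effects should keep the electronic barrier down and that the strong new bond should offset the cost to the ring. It expected the free energy barrier to be set chiefly by the cost of bringing two separate species together at one atmosphere.

How long should the new bond be at the transition state? The forecaster judged the radical highly reactive and the addition clearly exothermic. It concluded that the transition state should come early, with the forming bond C8-C6 long.

Now the calculation: barriers count from the separated molecules, as gas-phase free energy (298 K, 1 atm, low modes after Grimme). Structures and energies were obtained with OrbMol v2 (a neural network potential).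

How large is the barrier, then? The addition has a 14.7 kcal/mol barrier. The blind forecast of 12.0 kcal/mol for the barrier was 2.7 kcal/mol too low. The path was followed from a single initial conformer.

What do the two sides give against each other? The step comes out with a reaction energy of -9.8 kcal/mol, between the isolated, relaxed molecules of both sides.

What happens to the ring bonds on either side of C8? The ring opens with C3-C8 at 1.39 Å at the path's start and C8-C9 measuring 1.39 Å at the start of the path. Next stand C3-C8 measuring 1.41 Å at the saddle point and C8-C9 measuring 1.42 Å at the saddle. The third picture has a C3-C8 separation of 1.50 Å at the product end and C8-C9 measuring 1.50 Å in the path's last minimum.

And the new bond itself? The finished bond shows C8-C6 measuring 1.54 Å at the product end. The computed saddle point has C8-C6 of length 2.19 Å at the transition state. The forecast of 2.34 Å for C8-C6 came out 0.15 Å too long. The potential was built to copy ωB97M-V in def2-TZVPD. To agree with DFT on similar steps, the energy of the separated reactants was raised by four tenths of a kcal/mol.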